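`C[C:3](=O)[O:1]/[CH:6]=[N:5]/c1cccc(C#N)c1`

As drawn, the reacting atoms of this molecule carry three groups: an acetyl group on O1, a single hydrogen on C6, and a cyanophenyl ring on N5: `C[C:3](=O)[O:1]/[CH:6]=[N:5]/c1cccc(C#N)c1>>C[C:3](=O)[N:5](c1cccc(C#N)c1)[CH:6]=[O:1]`. The step drawn here, read from left to right, is a Mumm rearrangement. The reactant, `C[C:3](=O)[O:1]/[CH:6]=[N:5]/c1cccc(C#N)c1`, holds its reacting atoms in one open chain, C3, O1, C6 and N5, running from the acetyl carbon through an oxygen to the imine carbon and its nitrogen. C3 bears a methyl group and a carbonyl oxygen that has no label, and its remaining bond runs to O1. O1 is joined by single bonds to C3 and C6. C6 bears O1, one hydrogen and a double bond to N5. N5 carries no hydrogen, and its other bond goes to the benzene ring. That ring is six-membered and all carbon, and its cyano group stands meta to N5. None of the bonds of the ring or of the cyano group changes as drawn. Reactant and product contain the same atoms, and no second molecule enters or leaves the step as drawn. Four bonds change between the two structures. N5-C3 forms and O1-C3 breaks. C6-O1 rises to a double bond, and C6-N5 drops to a single bond. In the product, `C[C:3](=O)[N:5](c1cccc(C#N)c1)[CH:6]=[O:1]`, N5 bears three carbon substituents, namely the acetyl group, the ring and C6, and C6 is now a formyl carbon with O1 as its carbonyl oxygen. Counted from the reactant at its lowest located minimum: electronic energies, gas phase, geometries from B3LYP-D3(BJ)/def2-SVP throughout. -2.6 kcal/mol: by so much this step's barrier moves from M06-2X/def2-TZVP, 23.8 kcal/mol, to ωB97M-V/def2-TZVP, 21.2 kcal/mol. The class's own record, 110 steps computed alike: a median move of -2.6 kcal/mol, eight of ten from -2.9 kcal/mol to -2.1 kcal/mol: this step lies inside that span. The barrier at M06-2X/def2-TZVP with the class's median added came within 0.5 kcal/mol of the barrier at ωB97M-V/def2-TZVP in eight of ten or more of these steps: allow for as much on a next step of the class. For this step too the sum came within the allowance: 21.2 kcal/mol, 0.0 kcal/mol from its barrier at ωB97M-V/def2-TZVP; with nothing added the two barriers lie 2.6 kcal/mol apart; this step is itself among the 110 steps counted.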